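`C[N+:1](=[NH:5])[NH-:8].[CH:6]#[CH:4]`

The ring of atoms in which the bonds change has five members at the saddle point, N1, N5, C6, C4 and N8, and the reaction that brings them there is `C[N+:1](=[NH:5])[NH-:8].[CH:6]#[CH:4]>>C[N:1]1[NH:5][CH:6]=[CH:4][NH:8]1`. As drawn, from left to right, this step is a 1,3-dipolar cycloaddition of an azimine to an alkyne.

I read this the way I read any scheme on the board, one molecule at a time. The azimine is `C[N+:1](=[NH:5])[NH-:8]`, a chain of three nitrogens. N1 stands in the middle of the chain and carries the formal positive charge and a methyl group. N5 is tied to N1 by a double bond and bears one hydrogen. N8 is tied to N1 by a single bond, bears one hydrogen and carries the formal negative charge. The alkyne is `[CH:6]#[CH:4]`: C6 and C4 are joined by a triple bond, with one hydrogen on each carbon and no other group. The product is `C[N:1]1[NH:5][CH:6]=[CH:4][NH:8]1`, and it holds every atom of both starting molecules.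

Now the bookkeeping, bond by bond. Two bonds form, N5-C6 and N8-C4, and each joins an end nitrogen of the chain to a carbon of the alkyne. N5-N1 drops to a single bond. C6-C4 drops from a triple bond to a double bond, and that is the one double bond in the drawn product. The hydrogens on N5, N8, C6 and C4 stay on those atoms. The formal charges on N1 and N8 are gone from the drawing of the product, and both sides of the arrow are neutral overall.

Then the atoms one at a time in the product. N1 has three single bonds, to the methyl carbon, to N5 and to N8. N5 is bonded to N1, to C6 and to its hydrogen. N8 is bonded to N1, to C4 and to its hydrogen. C6 and C4 each keep one hydrogen.

As for what this step bears at the reacting atoms, the methyl group on N1 is the one substituent. It sits on the middle nitrogen, next to both N5 and N8, the two nitrogens that take up new bonds. Those two nitrogens and the two alkyne carbons bear hydrogen alone.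

A bond's progress is the share made of its change in Wiberg bond order from end to end of the path; the energies, electronic, in the gas phase, at B3LYP-D3(BJ)/def2-SVP, count from the complex of the two partners. The barrier comes to 13.9 kcal/mol, the reaction energy to -43.5 kcal/mol. The saddle point in numbers: N5-C6 2.21 Å (bond order 0.35) and N8-C4 2.06 Å (bond order 0.41). 34%: so far, on the mean, the two forming bonds have come at the saddle point; over 158 steps of the class, computed alike, the median is 30%, and the middle eight tenths run from 28% to 32%: this step lies over the upper end of that span. Cut in two at their median reaction energy, -51.5 kcal/mol, these steps stand so: the more downhill half has its saddle points at a median of 29%, the other half at 30%: within a point of each other: in this class the two halves do not part; this step is of the less downhill half. Beside two other classes computed alike, from the most downhill on, each with its median reaction energy and the median of how far the bonds have come at its saddle points: this step's class, 158 steps: -51.5 kcal/mol, 30%; a 4 pi electrocyclic ring closure of a pentadienyl cation, 43 steps: -19.5 kcal/mol, 29%; a Cope rearrangement, 509 steps: -2.0 kcal/mol, 49%. In this step's class the bonds have come within 2 points of the class's median in eight of ten or more of the steps: so much to allow for on a next step of the class.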